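Student: Which bonds change when `[CH2:6]=[CH:9][C:4](=[CH2:1])C` meets `[CH2:8]=[C:5](Br)C(=O)OC`, and how many ways can that go?

Tutor: Two new bonds have to be made, one from C1 and one from C6, and no bond breaks. In the diene, C1 and C6 are the methylene ends and C4 carries the methyl group. In the other molecule, C8 is the methylene end and C5 carries the bromine and the ester group. As the new bonds form, C4-C1 drops to a single bond, C6-C9 drops to a single bond, C5-C8 drops to a single bond, and C9-C4 rises to a double bond. A ring of six atoms closes in the product.

Now the fork. The two molecules can pair up in two ways. On the para side the new bonds are C6-C5 and C1-C8, giving `COC(=O)[C@@:5]1(Br)[CH2:6][CH:9]=[C:4](C)[CH2:1][CH2:8]1`. On the meta side they are C6-C8 and C1-C5, giving `COC(=O)[C@@]1(Br)CCC=C(C)C1` by the exo path and `COC(=O)[C@]1(Br)CCC=C(C)C1` by the endo path. These are mirror images, and the hand drawn is arbitrary, as each meta path gives both. Each side goes by two names, exo and endo, with the same new bonds under both names. That makes four paths, all with the ester carbonyl group s-cis to the C5-C8 double bond, and at each transition state the reacting atoms form a ring of six atoms.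

Three questions are open. How far have the new bonds come at each transition state? Which of the two has come further? How high is each barrier?

For the progress of the bonds, the bond orders are of Wiberg's kind, in the IAO basis and the charges are IAO charges, at B3LYP-D3(BJ)/def2-SVP. For the heights, what follows is electronic energy at ωB97M-V/def2-TZVP on geometries from B3LYP-D3(BJ)/def2-SVP in the gas phase wherever nothing else is named, with each barrier counted from the separated molecules.

Take the para side: the two forming bonds have made 34% of their change in bond order on average at the transition state of the exo para path. Which new bond has come further? At the transition state of the exo para path, C6-C5 is less advanced than C1-C8. This path has a 17.4 kcal/mol barrier in electronic energy above the separated molecules at ωB97M-V/def2-TZVP//B3LYP-D3(BJ)/def2-SVP in the gas phase on the exo para path.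

Its endo partner comes next: the two forming bonds have made 34% of their change in bond order on average at the transition state of the endo para path, and C1-C8 is further along than C6-C5 at the transition state of the endo para path. That path has a 15.9 kcal/mol barrier in electronic energy above the separated molecules at ωB97M-V/def2-TZVP//B3LYP-D3(BJ)/def2-SVP in the gas phase on the endo para path.

Turn now to the meta side: the two forming bonds have made 35% of their change in bond order on average at the transition state of the exo meta path, and C6-C8 is further along than C1-C5 at the transition state of the exo meta path. That path shows a 17.8 kcal/mol barrier in electronic energy above the separated molecules at ωB97M-V/def2-TZVP//B3LYP-D3(BJ)/def2-SVP in the gas phase on the exo meta path.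

Its endo partner remains: the two forming bonds have made 34% of their change in bond order on average at the transition state of the endo meta path, and at the transition state of the endo meta path, C6-C8 is further along than C1-C5. That path comes to a 16.4 kcal/mol barrier in electronic energy above the separated molecules at ωB97M-V/def2-TZVP//B3LYP-D3(BJ)/def2-SVP in the gas phase on the endo meta path.

Set the two endo paths side by side. The barrier in electronic energy above the separated molecules at ωB97M-V/def2-TZVP//B3LYP-D3(BJ)/def2-SVP in the gas phase of the endo para path and that of the endo meta path lie 0.5 kcal/mol apart, which counts as about the same. Can a winner be named between them? The endo para path and the endo meta path lie too close to name a winner.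

Now compare the two names on the para side: going from the exo para path to the endo para path lowers the barrier in electronic energy above the separated molecules at ωB97M-V/def2-TZVP//B3LYP-D3(BJ)/def2-SVP in the gas phase by 1.5 kcal/mol, from 17.4 kcal/mol to 15.9 kcal/mol.

And where do the transition states stand along their paths? The transition state is early in all four paths.

Another measure of each transition state remains. The para side shows a synchronicity of 0.62 at the transition state of the exo para path and a synchronicity of 0.57 at the transition state of the endo para path. The meta side shows a synchronicity of 0.68 at the transition state of the exo meta path and a synchronicity of 0.63 at the transition state of the endo meta path.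

Last, what about the products? In rising order of the reaction energy in electronic energy between the separate, relaxed molecules of the two sides at ωB97M-V/def2-TZVP//B3LYP-D3(BJ)/def2-SVP in the gas phase: the endo meta path, -51.1 kcal/mol, and the exo meta path, -51.1 kcal/mol, and the endo para path, -51.0 kcal/mol, and the exo para path, -51.0 kcal/mol, about the same.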